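`[BH3-:6][NH3+:1].COC(OC)[C:2](C1CC1)=[O:4]>>[BH2:6][NH2:1].COC(OC)[C@@H:2](C1CC1)[OH:4]`

`[BH3-:6][NH3+:1].C1COC([C:2](C2CC2)=[O:4])O1>>[BH2:6][NH2:1].C1COC([C@@H:2](C2CC2)[OH:4])O1`

The pair shown is made of two reactions of a single class: from left to right as drawn, a transfer of two hydrogens from an amine borane to a carbonyl group each time.

The two structures differ at a single position: the group on C2 is dimethoxymethyl in the dimethoxymethyl member and 1,3-dioxolan-2-yl in the 1,3-dioxolan-2-yl member. In the dimethoxymethyl member the carbon that attaches this group bears two separate methoxy groups; in the 1,3-dioxolan-2-yl member the two oxygens on that carbon are linked by a two-carbon bridge into a five-membered ring. On the left-hand side of each reaction stand the amine borane, with H1 on N1 and H6 on B6, and a carbonyl compound whose C2 is double-bonded to O4 and also carries a cyclopropyl ring. On the right-hand side stand the boron-nitrogen compound that lacks H6 and H1, and an alcohol in which C2 carries the former H6 and O4 carries the former H1. The bonds H6-C2 and H1-O4 are new on the right-hand side; B6-H6 and H1-N1 are gone, and C2-O4 drops to a single bond. The varied group is bonded to C2 on both sides, directly on an atom whose bonds change, and its oxygens stand further off.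

The reaction energies compared are electronic ones, for the gas phase; for both members the reaction energy is taken between the separate, relaxed molecules of the two sides, right-hand side less left-hand side; at neither level is a structure relaxed again: reactants and products stand as optimised at B3LYP-D3(BJ)/def2-SVP; two reaction energies within 1.0 kcal/mol of each other are too close to call; otherwise the more negative one is named as the lower.

The dimethoxymethyl member's reaction energy at B3LYP/def2-SVP amounts to -19.7 kcal/mol, the 1,3-dioxolan-2-yl member's to -21.2 kcal/mol, so that the 1,3-dioxolan-2-yl member lies 1.5 kcal/mol lower.

The dimethoxymethyl member has a reaction energy of -20.8 kcal/mol at B3LYP-D3(BJ)/def2-SVP, the 1,3-dioxolan-2-yl member one of -21.4 kcal/mol: a difference of 0.6 kcal/mol, too close to call.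

The 1,3-dioxolan-2-yl member's reaction energy less the dimethoxymethyl member's equals the energy of an exchange on paper, in which the 1,3-dioxolan-2-yl member's reaction runs forwards and the dimethoxymethyl member's backwards.

As the level changes, the dimethoxymethyl member's reaction energy shifts by -1.1 kcal/mol, the 1,3-dioxolan-2-yl member's by -0.2 kcal/mol; the difference was -1.5 kcal/mol and becomes -0.6 kcal/mol: a change of 0.9 kcal/mol.

The count for this class covers 271 pairs built from 249 reactions: by size, reaction energies shift by 0.5 kcal/mol in the median and differences change by 0.3 kcal/mol; eight in ten differences change by no more than 0.6 kcal/mol; for the 202 pairs that can be ranked at B3LYP/def2-SVP, the ranking at B3LYP-D3(BJ)/def2-SVP is the same in 187, reversed in none and too close to call in 15; this pair was itself counted.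

Looking ahead to the next pair of this class, the difference at B3LYP-D3(BJ)/def2-SVP can be put equal to the one at B3LYP/def2-SVP, a rule that is off by 0.6 kcal/mol or less eight times out of ten; in 187 of the 202 ranked pairs the lower member stays the same; one reaction energy alone shifts by 0.5 kcal/mol in the median, more than the 0.3 kcal/mol of a difference but short of double; what is measured is the change of level, not the error of either level.

This pair: a change of 0.9 kcal/mol in the difference, outside the 0.6 kcal/mol that covers eight pairs in ten; the ranking that can be given at B3LYP/def2-SVP, with the 1,3-dioxolan-2-yl member lower, is too close to call at B3LYP-D3(BJ)/def2-SVP.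

How often such an estimate holds was counted on some computed cases of the class; for further cases it may hold less often.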